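`C=C/[CH:1]=[C:2](O[Si](C)(C)C)\[CH:5]=[CH:7]/[CH3:4]>>C=C[CH2:1]/[C:2](O[Si](C)(C)C)=[CH:5]\[CH:7]=[CH2:4]`

`C=C/[CH:1]=[C:2](CC)\[CH:5]=[CH:7]/[CH3:4]>>C=C[CH2:1]/[C:2](CC)=[CH:5]\[CH:7]=[CH2:4]`

The pair shown is made of two reactions of a single class: from left to right as drawn, a [1,5]-sigmatropic hydrogen shift each time.

The trimethylsiloxy member and the ethyl member are built on one chain of five carbon atoms, running through C1, C2, C5, C7 and C4, with a vinyl group on C1 on both sides of each reaction. On the left-hand side of each, C4 is the carbon of a terminal methyl group bearing H4; on the right-hand side, C4 is a terminal methylene carbon and the former H4 stands on C1. The H4-C1 bond forms and the H4-C4 bond breaks. C4-C7 and C5-C2 each rise to a double bond, and C7-C5 and C2-C1 each drop to a single bond. The one group that is changed stands on C2, on both sides: in the trimethylsiloxy member it is joined to C2 through oxygen, in the ethyl member through its methylene carbon. C2 is itself an atom whose bonds change. It lies next to C1, the atom that bears H4 on the right-hand side, and three bonds along the chain from C4, the atom that bears H4 on the left-hand side.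

One definition serves both members: right-hand side less left-hand side, taken between the reactant and the product, each at its lowest located minimum; what is compared throughout is the reaction energy at B3LYP-D3(BJ)/def2-SVP in the gas phase; the structures of reactants and products were optimised once, at B3LYP-D3(BJ)/def2-SVP, and their harmonic frequencies come from that level too; two reaction energies within 1.0 kcal/mol of each other are too close to call; otherwise the more negative one is named as the lower; in the zero-point-corrected energy each molecule's electronic energy is raised by the zero-point energy of its harmonic vibrations.

In electronic energy, 5.5 kcal/mol is computed as the reaction energy of the trimethylsiloxy member, 4.3 kcal/mol as that of the ethyl member; the ethyl member's reaction energy is the lower of the two, by 1.2 kcal/mol.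

Taken in the zero-point-corrected energy, the reaction energy is 5.3 kcal/mol in the trimethylsiloxy member's case and 4.4 kcal/mol in the ethyl member's: too close to call, the difference being 0.9 kcal/mol.

Subtracting the trimethylsiloxy member's reaction energy from the ethyl member's gives the energy of a formal exchange: the ethyl member's reaction forwards, the trimethylsiloxy member's backwards.

The trimethylsiloxy member's reaction energy shifts by -0.2 kcal/mol between electronic energy and the zero-point-corrected energy; the ethyl member's shifts by +0.1 kcal/mol; the difference reads -1.2 kcal/mol in electronic energy and -0.9 kcal/mol in the zero-point-corrected energy and so changes by 0.3 kcal/mol.

For 146 pairs from 105 reactions of the class, the median shift of a reaction energy is 0.2 kcal/mol in size, the median change of a difference 0.1 kcal/mol; eight in ten differences change by 0.2 kcal/mol or less; 81 pairs can be ranked in electronic energy, and in the zero-point-corrected energy the ranking is unchanged in 74, reversed in none and lost, as too close, in 7; that count includes this pair.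

If a further pair from the class is to be judged, carry the difference in electronic energy over unchanged; eight times out of ten the difference in the zero-point-corrected energy lies within 0.2 kcal/mol of that; the ranking is kept in 74 of 81 ranked pairs; for a single reaction energy the median shift is 0.2 kcal/mol, two times the difference's 0.1 kcal/mol or more; whether the harmonic treatment is right in itself, these counts do not say.

For this pair the rule is off by 0.3 kcal/mol, a miss outside the 0.2 kcal/mol that covers eight pairs in ten; in electronic energy the lower reaction energy belongs to the ethyl member; in the zero-point-corrected energy the call is too close.

How often such an estimate holds was counted on some computed cases of the class; for further cases it may hold less often.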